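In the diene `[CH2:4]=[CH:8][C:3](=[CH2:9])CC` an ethyl group sits on C3, the inner carbon that also carries the terminal methylene C9. C8, the other inner carbon, bears only hydrogen and is joined to the terminal methylene C4. In the partner `O=C1[CH:2]=[CH:6]C(=O)O1` the two alkene carbons C2 and C6 each stand next to a carbonyl group of a five-membered anhydride ring. The labelled reaction is `CC[C:3]([CH:8]=[CH2:4])=[CH2:9].O=C1OC(=O)[CH:6]=[CH:2]1>>CC[C:3]1=[CH:8][CH2:4][C@@H:2]2C(=O)OC(=O)[C@@H:6]2[CH2:9]1`. Two new bonds are needed for the product `CC[C:3]1=[CH:8][CH2:4][C@@H:2]2C(=O)OC(=O)[C@@H:6]2[CH2:9]1`: C4-C2 forms and C9-C6 forms. Within the diene, C4-C8 drops to a single bond and C3-C9 drops to a single bond, while C8-C3 rises to a double bond. In the anhydride, C2-C6 drops to a single bond. At the saddle point the reacting atoms form a ring of six atoms, and the approach is endo. The saddle point and the minima on both sides were optimised at B3LYP-D3(BJ)/def2-SVP, and every other level enters as a single point on those structures. How high does this saddle point stand above the two molecules, and what does the ring closure give back? How does each answer depend on the level that is named with it? A convention comes before any energy: what follows is electronic energy at B3LYP-D3(BJ)/def2-SVP in the gas phase wherever nothing else is named, with each barrier counted from the separated molecules. For the geometry's own level the calculation finds a barrier in electronic energy above the separated molecules at B3LYP-D3(BJ)/def2-SVP in the gas phase that comes to 3.8 kcal/mol. The step ends with a reaction energy of -49.2 kcal/mol in electronic energy between the separate, relaxed molecules of the two sides at B3LYP-D3(BJ)/def2-SVP in the gas phase. The single points begin with the level whose name shares the hybrid of the geometry's level, which yields a barrier in electronic energy above the separated molecules at B3LYP/6-31G(d)//B3LYP-D3(BJ)/def2-SVP in the gas phase that comes to 14.4 kcal/mol. As for the shift, set against B3LYP-D3(BJ)/def2-SVP, B3LYP/6-31G(d)//B3LYP-D3(BJ)/def2-SVP raises the barrier, counted from the separated molecules, by 10.6 kcal/mol, both in electronic energy in the gas phase. The same single points lead to a reaction energy of -39.9 kcal/mol in electronic energy between the separate, relaxed molecules of the two sides at B3LYP/6-31G(d)//B3LYP-D3(BJ)/def2-SVP in the gas phase. Next come two levels that differ from one another in basis set only. With the basis set of the geometry's level the result is a barrier in electronic energy above the separated molecules at PBE0-D3(BJ)/def2-SVP//B3LYP-D3(BJ)/def2-SVP in the gas phase that comes to 2.1 kcal/mol. Set against B3LYP-D3(BJ)/def2-SVP, PBE0-D3(BJ)/def2-SVP//B3LYP-D3(BJ)/def2-SVP lowers the barrier, counted from the separated molecules, by 1.7 kcal/mol, both in electronic energy in the gas phase. The companion quantity is a reaction energy of -59.5 kcal/mol in electronic energy between the separate, relaxed molecules of the two sides at PBE0-D3(BJ)/def2-SVP//B3LYP-D3(BJ)/def2-SVP in the gas phase. The second of the pair has a barrier in electronic energy above the separated molecules at PBE0-D3(BJ)/def2-TZVP//B3LYP-D3(BJ)/def2-SVP in the gas phase that comes to 5.6 kcal/mol. Set against B3LYP-D3(BJ)/def2-SVP, PBE0-D3(BJ)/def2-TZVP//B3LYP-D3(BJ)/def2-SVP raises the barrier, counted from the separated molecules, by 1.7 kcal/mol, both in electronic energy in the gas phase. For the whole step this level returns a reaction energy of -52.2 kcal/mol in electronic energy between the separate, relaxed molecules of the two sides at PBE0-D3(BJ)/def2-TZVP//B3LYP-D3(BJ)/def2-SVP in the gas phase. One level remains, and it provides a barrier in electronic energy above the separated molecules at M06-2X/6-311+G(d,p)//B3LYP-D3(BJ)/def2-SVP in the gas phase that comes to 8.2 kcal/mol. Set against B3LYP-D3(BJ)/def2-SVP, M06-2X/6-311+G(d,p)//B3LYP-D3(BJ)/def2-SVP raises the barrier, counted from the separated molecules, by 4.3 kcal/mol, both in electronic energy in the gas phase. Its energies for the two sides amount to a reaction energy of -49.7 kcal/mol in electronic energy between the separate, relaxed molecules of the two sides at M06-2X/6-311+G(d,p)//B3LYP-D3(BJ)/def2-SVP in the gas phase.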